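The forecaster pictured `C[S@@:5]([CH2:3][C:8](c1ccc(Br)cc1)=[CH2:2])=[O:9]>>C[S:5][O:9][CH2:2][C:8](c1ccc(Br)cc1)=[CH2:3]` as one cyclic movement through S5, O9, C2, C8 and C3. In the structures as drawn, S5 bears a methyl group, O9 and C3, and C2 is the methylene end of the alkene on C8, which also bears the bromophenyl ring. C2-O9 forms and C3-S5 breaks. C2-C8 drops to a single bond, C8-C3 rises to a double bond and S5-O9 drops to a single bond. The step drawn here, read from left to right, is a [2,3]-sigmatropic rearrangement of an allylic sulfoxide or selenoxide (the Mislow-Evans type).

The forecaster reasoned that the sulfur-carbon bond is weak and that oxygen is a good terminus for the new bond. The aryl group on C8 should stay conjugated at both ends of the step, and the forecaster argued that it should neither strongly raise nor lower the barrier. The bromine should be a remote spectator, and the methyl on sulfur should do nothing special. The forecaster judged that the product should be the less stable isomer, and that the forward barrier should therefore exceed the reverse one. The forecaster inferred a single figure for the barrier from these points. The breaking C3-S5 should be clearly stretched at the saddle point, and the forming C2-O9 should still be long there. The forecaster judged both bonds to be about midway along their changes, and that pointed it to a central transition state.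

How high is the climb in this direction? What follows is electronic energy with zero-point energy at ωB97M-V/def2-TZVP on geometries from B3LYP-D3(BJ)/def2-SVP in the gas phase, with each barrier counted from the minimum at the reactant end of the path, wherever nothing else is named. In the calculation, keeping the structures of the saddle point and of the minima on both sides as B3LYP-D3(BJ)/def2-SVP gave them, the barrier in electronic energy with zero-point energy above the minimum at the reactant end of the path in the gas phase is 12.8 kcal/mol at B3LYP-D3(BJ)/def2-SVP, 14.3 kcal/mol at B3LYP-D3(BJ)/6-31G(d), 16.1 kcal/mol at PBE0-D3(BJ)/def2-SVP, 26.0 kcal/mol at ωB97X-D/def2-TZVP and 25.3 kcal/mol at ωB97M-V/def2-TZVP. The blind forecast of 23.0 kcal/mol for the barrier in electronic energy with zero-point energy above the minimum at the reactant end of the path at ωB97M-V/def2-TZVP//B3LYP-D3(BJ)/def2-SVP in the gas phase was 2.3 kcal/mol too low. The step as a whole comes to a 1.5 kcal/mol reaction energy at ωB97M-V/def2-TZVP//B3LYP-D3(BJ)/def2-SVP in the gas phase, in electronic energy with zero-point energy, between the minima at the two ends of the path.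

The geometry of the saddle point comes next, beginning with the new bond. The forming bond ends as C2-O9 at 1.42 Å at the product end of the path. The optimised saddle structure has C2-O9 at 2.07 Å at the transition state. The forecast of 2.05 Å for C2-O9 was 0.02 Å too short, which counts as a hit. The breaking bond starts as C3-S5 at 1.88 Å at the reactant end of the path. The same saddle structure has C3-S5 at 2.46 Å at the transition state. The forecast of 2.30 Å for C3-S5 was 0.16 Å too short.

How far have the two bonds gone at that point? The charges are IAO charges and the bond orders are of Wiberg's kind, in the IAO basis, at B3LYP-D3(BJ)/def2-SVP. The two bonds carry a bond order of 0.36 for C2-O9 at the transition state and a bond order of 0.37 for C3-S5. Around the ring stand a bond order of 1.41 for C8-C3, a bond order of 1.43 for C2-C8 and a bond order of 1.17 for S5-O9. The atoms of the sulfur-oxygen unit also carry charge: S5 bears 1.04 e on S5 at the reactant end of the path and then 0.68 e on S5 at the transition state. O9 bears -0.87 e on O9 at the reactant end of the path and then -0.68 e on O9 at the transition state. Along the path the bonds change in one stage. C2-O9 has made 36% of its change in bond order at the transition state, and C3-S5 has made 55% of its change in bond order. At the transition state, C2-O9 is less advanced than C3-S5. The two forming and breaking bonds have made 46% of their change in bond order on average at the transition state. The blind forecast that the transition state would be central holds: the transition state is central.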